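Here is the molecule: `c1ccc(-c2no[n:5][c:8]2[NH:2][C:4](=[O:3])/[CH:6]=[CH:1]/c2ccccc2)cc1`. Start at the phenyl ring at the far end and walk inward. That ring hangs on a carbon of an oxadiazole ring, which holds two nitrogens and one oxygen. Go round that ring to C8, the carbon bonded to N5, and step off it to N2. This nitrogen carries H2 and C4. Now look at C4: it holds the carbonyl oxygen O3 and also C6, and from C6 a double bond runs to C1, which ends in the second phenyl ring. You have reached the moving part, C4-N2, with O3 and C6 on one end and H2 and C8 on the other. No bond forms or breaks: this is a turn about the bond from carbon to nitrogen of an N-aryl amide. The start and the end of this motion look alike on paper, and the drawing leaves you several questions. Which neighbour of N2 faces O3, H2 or C8? Does N2 keep its three bonds in one plane during the turn? Do the alkene arm on C4 and the oxadiazole ring on N2 go along? Both geometries and energies come from OrbMol v2, a neural network potential. Take the questions in turn, beginning with O3. Who keeps it company? The side of O3 is held by C8 in the starting form and by H2 in the final form. In the starting form the dihedral angle O3-C4-N2-H2 is about -160°, at the top of the barrier 72°, in the final form about 0°. The torsion O3-C4-N2-C8 passes from about -10° in the starting form to -57° at the top of the barrier and to about 180° in the final form. At the top of the barrier C8 and H2 straddle the carbonyl plane and lean toward O3. What happens to the axis itself? In the starting form C4-N2 is 1.39 Å, at the top of the barrier 1.47 Å, in the final form 1.40 Å. And how does N2 hold its three bonds? The sum of the three bond angles at N2 reads about 340° at the top of the barrier, against 354° in the starting form and 360° in the final form. Now the alkene arm: does it move? C4-C6 passes from 1.48 Å in the starting form to 1.47 Å at the top of the barrier and to 1.48 Å in the final form. The tilt about C4-C6, counted from flat, moves from about 5° through about 0° at the top of the barrier to about 0°. Does the oxadiazole ring stay put? The group joined through N2-C8 turns as well. At the top of the barrier the tilt about N2-C8, counted from flat, comes to about 30°; it is about 55° in the starting form and about 10° in the final form. Now turn to the energies, and first to what stands behind them. The potential imitates ωB97M-V with def2-TZVPD. What does the turn cost you? Energies are gas-phase electronic energy, counted from the starting form. The path crosses a saddle point 13.6 kcal/mol above the start. The path was followed from a single initial conformer. How do the two ends compare? The end minus the start is 0.3 kcal/mol, too little to call one the lower. Keep one last remark about the route in mind. Only one of the two paths over the top was followed.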